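Student: Is there one number for the barrier of this step?

Tutor: In `c1c(-c2ncc3c[n:2]nc(n23)S)cc(cc1)Cl.C=C[CH2:5][Br:7]>>C(=C)[CH2:5][n+:2]1cc2cnc(-c3cccc(c3)Cl)n2c(n1)S.[Br-:7]`, the bond N2-C5 forms and the bond C5-Br7 breaks. In kind, the step is a substitution of halide by a pyridine-type ring nitrogen. C5 is the methylene carbon of the allyl bromide, and N2 is a ring nitrogen of the substrate. In the product N2 carries a formal positive charge and Br7 stands apart as bromide. All of this concerns one saddle point, and its height can be quoted in several ways. Three questions are open. How high does it stand in bare electronic energy? What becomes of that figure in free energy? From which zero is the count made?

Let us settle the terms: gas-phase electronic energy is meant, measured from the isolated molecules, unless said otherwise. The source of energies and geometries is a neural network potential named OrbMol v2. For this step the computation shows a 26.8 kcal/mol barrier, in electronic energy, above the separate molecules. The path began from a single starting conformer.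

Now turn to free energy, where the soft vibrations need care. In the treatment of low modes after Grimme, each vibration's entropy lies between that of a harmonic oscillator and that of a free rotor, the softer the vibration the closer to the rotor, while zero-point energy and enthalpy stay harmonic. The barrier from the isolated molecules goes up by 13.7 kcal/mol as free energy (low modes treated after Grimme, at 298 K and 1 atm) replaces electronic energy. The saddle point then stands at a 40.5 kcal/mol barrier, in free energy, above the separate molecules.

That leaves the zero. Two partners can be counted as separated molecules or as the pair that they form. Return to electronic energy, and the second count comes to a 33.2 kcal/mol barrier, in electronic energy, above the complex of the two partners. The electronic barrier is 6.4 kcal/mol higher from the complex of the two partners than from the separate molecules. In free energy the same count comes to a 33.9 kcal/mol barrier, in free energy, above the partners' complex. The potential aims to copy ωB97M-V with def2-TZVPD.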